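A: On the substrate, `C[c:1]1[n:5][n:7][c:2](-c2ccc(C(=O)Nc3nc(CCCc4n[nH]c(N)n4)n[nH]3)cc2)[n:6][n:4]1`, C1 carries a methyl group and C2 carries an aryl group, a benzene ring with an amide opposite the tetrazine. C1 has N4 and N5 beside it, and C2 has N6 and N7. On the methyl vinyl ether, `CO[CH:8]=[CH2:3]`, C8 carries the methoxy group and C3 is a bare methylene end.

B: And what do they make?

A: The product is `CO[C@@H:8]1[C@:1]2(C)[N:5]=[N:7][C@@:2](c3ccc(C(=O)Nc4nc(CCCc5n[nH]c(N)n5)n[nH]4)cc3)([N:6]=[N:4]2)[CH2:3]1`. Read left to right, the step is a cycloaddition of an alkene to a tetrazine, as far as the bicycle that still holds nitrogen.

B: Which bonds change as drawn?

A: C2-C3 and C1-C8 form, C3-C8 turns into a single bond, and N5-N7 and N6-N4 rise to double bonds. In the product, C1 holds its methyl group, N4, N5 and C8, while C2 holds its aryl group, N6, N7 and C3.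

B: What would one expect from those groups?

A: The forecaster had the drawings, the changing bonds, the method and the questions, and no number. The forecaster reasoned that the methoxy group would push electron density onto C3. It reasoned that C2-C3 should be the shorter forming bond at the saddle point. The forecaster argued that the methyl group on C1 would hinder the approach of C8 and keep C1-C8 the longer bond.

B: And the energy?

A: The forecaster judged that the four ring nitrogens would make the tetrazine a strong acceptor. It expected distortion of both partners to cost energy. The forecaster argued that strong donor-acceptor interaction would offset that cost. It reasoned that dispersion attraction between the partners would lower the barrier further.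

B: How long are the forming bonds at the transition state?

A: The computed structure has lengths of 1.99 Å for C2-C3 and 2.22 Å for C1-C8 in the transition structure. The guess of 2.03 Å for C2-C3 proved 0.04 Å too long. On the bond at C8, the guess of 2.45 Å for C1-C8 lay 0.23 Å too long.

B: What else describes those bonds?

A: The charges and the Wiberg bond orders are from GFN2-xTB. The forming bonds show a C2-C3 bond order of 0.41 in the transition structure and a C1-C8 bond order of 0.25. The alkene bond shows a C3-C8 bond order of 1.43. The nitrogen-nitrogen bonds of the ring show an N5-N7 bond order of 1.54 and an N6-N4 bond order of 1.56. At C2, the ring bonds show an N7-C2 bond order of 1.19 and a C2-N6 bond order of 1.17. At C1, the ring bonds show a C1-N5 bond order of 1.25 and a C1-N4 bond order of 1.24.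

B: Which partner gives up charge?

A: The methyl vinyl ether has given up electron density at the transition state, and the substrate has taken up electron density at the saddle point.

B: How large is the barrier?

A: OrbMol v2 (a neural network potential) produced structures and energies. The potential imitates ωB97M-V with def2-TZVPD. A small network taught on similar steps at the potential's target DFT level corrected geometries and energies alike. Values are gas-phase electronic energy, counted from the separate molecules. The climb comes out as a barrier of 14.9 kcal/mol. The blind guess of 10.5 kcal/mol for the barrier turned out 4.4 kcal/mol too low. The path was followed from one initial conformer.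

B: And the energy of the whole step?

A: The calculation yields a -16.9 kcal/mol reaction energy, between the separate, relaxed molecules of both sides.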